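In the step drawn as `C[C@:7]12[C@@H]([N+](=O)[O-])[C@H](C(F)(F)F)[C@H:5]([N:2]=[N:8]1)[N:3]=[N:9]2>>C[C:7]1=[N:8][N:2]=[CH:5][C@@H](C(F)(F)F)[C@@H]1[N+](=O)[O-].[N:3]#[N:9]`, the reacting carbon C7 carries a methyl group and C5 carries a hydrogen, while the carbon bonded to C7 bears a nitro group and the carbon bonded to C5 bears a trifluoromethyl group. The step drawn here, read from left to right, is a retro-Diels-Alder loss of dinitrogen from the bicyclic adduct of an azine and an alkene.

The reactant `C[C@:7]12[N:8]=[N:2][C@H:5]([N:3]=[N:9]1)[C@@H](C(F)(F)F)[C@@H]2[N+](=O)[O-]` is a bicycle with three bridges of two atoms each. C7 and C5 are its bridgeheads. N2 and N8 make up one bridge, and N3 and N9 make up another; each of these nitrogen pairs is joined by a double bond. The third bridge consists of the two carbons that bear the nitro and trifluoromethyl groups, and each of those carbons also carries one hydrogen. C7 has as its four neighbours the methyl carbon, N8, N9 and the carbon bearing the nitro group. C5 has its hydrogen, N2, N3 and the carbon bearing the trifluoromethyl group. The nitro group has a formal positive charge on its nitrogen and a formal negative charge on one oxygen.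

Two bonds break: C7-N9 and N3-C5. The pair N3 and N9 leaves as dinitrogen, `[N:3]#[N:9]`, and N9-N3 rises to a triple bond. The product side has no connection between atoms that were unconnected in the reactant. Within the remaining nitrogen bridge, C7-N8 rises to a double bond, C5-N2 rises to a double bond, and N2-N8 drops to a single bond. The other product, `C[C:7]1=[N:8][N:2]=[CH:5][C@@H](C(F)(F)F)[C@@H]1[N+](=O)[O-]`, is a six-membered ring with two adjacent nitrogen atoms. In this product C7 and C5 each have three neighbours.

Both levels are run on one set of geometries, from B3LYP-D3(BJ)/def2-SVP; by reaction energy is meant the difference between the separate, relaxed molecules of the two sides; the comparison is of electronic energies in the gas phase. From M06-2X/def2-TZVP to ωB97M-V/def2-TZVP this step's reaction energy goes from -40.4 kcal/mol to -37.7 kcal/mol; the shift is +2.7 kcal/mol. Within the class, over 538 counted steps, the median shift is +2.1 kcal/mol and eight of ten fall between +1.8 kcal/mol and +2.5 kcal/mol; this step is among those counted and lies over that span. Given a further step of the class, the reaction energy at ωB97M-V/def2-TZVP is estimated as the one at M06-2X/def2-TZVP plus 2.1 kcal/mol, with a margin of 0.4 kcal/mol, that span's farthest reach from its median; the margin is on the shift between the two levels alone, not on how accurate either level is. On this step: -40.4 kcal/mol plus 2.1 kcal/mol gives -38.3 kcal/mol; at ωB97M-V/def2-TZVP the calculation gives -37.7 kcal/mol; the difference, 0.6 kcal/mol, is outside the margin.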